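Two molecules side by side, and the first thought would be to ask which atoms have to meet. The page shows `COC[CH2:1][OH:9].C[C:8](C(F)(F)F)=[O:3]>>COC[CH:1]=[O:9].C[C@H:8](C(F)(F)F)[OH:3]`. The step drawn here, read from left to right, is an uncatalysed transfer of two hydrogens from an alcohol to a carbonyl group. Partner A is `COC[CH2:1][OH:9]`, which bears C1, O9, H1 and H9, and partner B is `C[C:8](=[O:3])C(F)(F)F`, which bears O3 and C8. In partner A, C1 carries H1 and a methoxymethyl group and is bonded to O9, and O9 carries H9. In partner B, C8 is double-bonded to O3 and carries a methyl group and the trifluoromethyl group. H1-C1 and O9-H9 break; H1-C8 and H9-O3 form.

The forecaster pictured H1 leaving C1 as a hydride for C8 while H9 would cross from O9 to O3 as a proton, all in one cyclic motion. The forecaster reasoned that the lone pairs on O9 would push the hydride out as the proton left. It reasoned that two strong bonds would break at once with no metal or acid to organise the transfer, and that this would make for a demanding climb. It thought the trifluoromethyl group on C8 would pull electron density out of the carbonyl, and that this activated ketone would bring the barrier down from the top of the range. The ether oxygen of the methoxymethyl group should slightly disfavour positive character at C1. The forecaster expected the transition state to sit roughly midway, because the reaction should run downhill while a hydride move between two carbons should stay demanding. It expected H1-C1 to be clearly stretched at that point, and it expected O9-H9 to be stretched less.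

Now to the structures themselves. Begin with H1-C1. In the calculation, partner A starts with H1-C1 at 1.11 Å at the reactant end of the path, and the saddle point has H1-C1 at 1.35 Å at the transition state. The forecast of 1.38 Å for H1-C1 is 0.03 Å longer than the calculated value and counts as a hit. Next comes O9-H9. The same two points on the path carry O9-H9 at 0.97 Å at the reactant end of the path and O9-H9 at 1.17 Å at the transition state. The forecast of 1.12 Å for O9-H9 is 0.05 Å shorter than the calculated value and counts as a hit.

What of the two bonds being made? The optimised saddle point has H1-C8 at 1.34 Å and H9-O3 at 1.22 Å. The product molecules then carry H1-C8 at 1.11 Å at the product end of the path and H9-O3 at 0.98 Å.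

Bond orders speak to how each bond stands at the saddle point. By bond order is meant the Wiberg bond order in the IAO basis, by charge the IAO charge, at B3LYP-D3(BJ)/def2-SVP. The bond order of H1-C1 at the transition state, 0.46, and that of O9-H9, 0.46, are about the same, and the bond order of H1-C8 at the transition state, 0.46, and that of H9-O3, 0.41, are about the same. For the two carbon-oxygen bonds, the saddle point has a C1-O9 bond order of 1.30 at the transition state and a C8-O3 bond order of 1.31. Measured from one end of the path to the other, H1-C1 stands at 51% of its change in bond order, and O9-H9 stands at 49% of its change in bond order. On the receiving side, H1-C8 stands at 50% of its change in bond order, and H9-O3 stands at 49% of its change in bond order. On average the four forming and breaking bonds stand at 50% of their change in bond order. The blind forecast that the transition state would be central holds: this is a central transition state. At the transition state, H1-C8, H9-O3, H1-C1 and O9-H9 are about equally far along. The path runs in one stage.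

Charge crosses between the molecules as well. Partner A has given up 0.25 e of charge at the transition state, and partner B has taken up 0.25 e of charge at the transition state. For partner A the path starts from a charge of -0.04 e on C1 at the reactant end of the path and arrives at a charge of 0.13 e on C1 at the transition state. For partner B it starts from a charge of 0.35 e on C8 at the reactant end of the path and arrives at a charge of 0.22 e on C8 at the transition state.

Last comes the price of the step. Barriers are counted from the separated molecules; unless something else is named they are given in electronic energy, in the gas phase, at ωB97M-V/def2-TZVP//B3LYP-D3(BJ)/def2-SVP. Getting the two molecules into their saddle-point shapes is the first bill. The electronic distortion energy of partner A at B3LYP-D3(BJ)/def2-SVP in the gas phase, 46.8 kcal/mol, is larger than that of partner B, 16.7 kcal/mol. The 46.8 kcal/mol of electronic energy to distort partner A, the 16.7 kcal/mol of electronic energy to distort partner B and the electronic interaction energy of -43.3 kcal/mol between them add up to the barrier of 20.2 kcal/mol in electronic energy above the separated molecules at B3LYP-D3(BJ)/def2-SVP in the gas phase. Between the two sides of the drawing lies a reaction energy in electronic energy between the separate, relaxed molecules of the two sides at ωB97M-V/def2-TZVP//B3LYP-D3(BJ)/def2-SVP in the gas phase that comes to -1.1 kcal/mol. Now the barrier itself, read with five methods. Keeping the structures of the saddle point and of the minima on both sides as B3LYP-D3(BJ)/def2-SVP gave them, the barrier in electronic energy above the separated molecules in the gas phase is 20.2 kcal/mol at B3LYP-D3(BJ)/def2-SVP, 29.0 kcal/mol at M06-2X/def2-TZVP, 23.3 kcal/mol at PBE0-D3(BJ)/def2-TZVP, 29.2 kcal/mol at ωB97X-D/def2-TZVP and 30.1 kcal/mol at ωB97M-V/def2-TZVP. The blind forecast of 33.0 kcal/mol for the barrier in electronic energy above the separated molecules at ωB97M-V/def2-TZVP//B3LYP-D3(BJ)/def2-SVP in the gas phase lies 2.9 kcal/mol over the calculated value.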